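`CO/[CH:3]=[CH:4]/[CH:6]=[CH:8]/C.C[CH:1]=[O:5]`

Two bonds have to be made: C8-C1 forms and C3-O5 forms. The partners are the methoxy-substituted diene `C/[CH:8]=[CH:6]/[CH:4]=[CH:3]/OC`, whose four-carbon chain runs C3, C4, C6, C8, and the aldehyde `C[CH:1]=[O:5]`, which brings the carbonyl pair C1 and O5. With labels the step is written `CO/[CH:3]=[CH:4]/[CH:6]=[CH:8]/C.C[CH:1]=[O:5]>>CO[C@@H:3]1[CH:4]=[CH:6][C@H:8](C)[C@@H:1](C)[O:5]1`. C3 carries the methoxy group and C8 a methyl group; C1 carries the methyl group of the aldehyde. As the new bonds close, the drawn structures change in four further places. C4-C3 drops to a single bond, and C8-C6 drops to a single bond as well. C6-C4 rises to a double bond. C1-O5 drops to a single bond. The product `CO[C@@H:3]1[CH:4]=[CH:6][C@H:8](C)[C@@H:1](C)[O:5]1` is a ring of five carbons and one oxygen, in which C3 is bonded to two oxygen atoms, the ring oxygen O5 and the oxygen of the methoxy group. At the saddle point the reacting atoms form a ring of six atoms, and the arrangement located there is the exo one. The saddle point and the minima on both sides of it were optimised at B3LYP-D3(BJ)/def2-SVP in the gas phase; every other level enters as a single-point energy on those structures.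

What is open is a matter of energy. How high is the barrier of this step at the level of the geometries? What does each of the other levels give for the same saddle point? By how much does each of them differ from the level of the geometries, and in which direction? The convention comes before any number: barriers are counted from the separated molecules; unless something else is named they are given in electronic energy, in the gas phase, at B3LYP-D3(BJ)/def2-SVP. For the saddle point the result is a barrier of 18.6 kcal/mol in electronic energy above the separated molecules at B3LYP-D3(BJ)/def2-SVP in the gas phase. With the same functional and another basis set, the calculation yields a barrier of 18.3 kcal/mol in electronic energy above the separated molecules at B3LYP-D3(BJ)/6-31G(d)//B3LYP-D3(BJ)/def2-SVP in the gas phase. The third basis set with that functional leads to a barrier of 22.2 kcal/mol in electronic energy above the separated molecules at B3LYP-D3(BJ)/def2-TZVP//B3LYP-D3(BJ)/def2-SVP in the gas phase. Next stands a barrier of 20.3 kcal/mol in electronic energy above the separated molecules at M06-2X/6-31G(d)//B3LYP-D3(BJ)/def2-SVP in the gas phase. The remaining level returns a barrier of 16.8 kcal/mol in electronic energy above the separated molecules at PBE0-D3(BJ)/def2-SVP//B3LYP-D3(BJ)/def2-SVP in the gas phase.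

The reaction energies are taken in the same order of levels. The ring closure comes with a -26.4 kcal/mol reaction energy in electronic energy between the separate, relaxed molecules of the two sides at B3LYP-D3(BJ)/def2-SVP in the gas phase. The second level has a -26.8 kcal/mol reaction energy in electronic energy between the separate, relaxed molecules of the two sides at B3LYP-D3(BJ)/6-31G(d)//B3LYP-D3(BJ)/def2-SVP in the gas phase. The third has a -20.0 kcal/mol reaction energy in electronic energy between the separate, relaxed molecules of the two sides at B3LYP-D3(BJ)/def2-TZVP//B3LYP-D3(BJ)/def2-SVP in the gas phase. Then comes a -34.6 kcal/mol reaction energy in electronic energy between the separate, relaxed molecules of the two sides at M06-2X/6-31G(d)//B3LYP-D3(BJ)/def2-SVP in the gas phase. The series closes with a -34.2 kcal/mol reaction energy in electronic energy between the separate, relaxed molecules of the two sides at PBE0-D3(BJ)/def2-SVP//B3LYP-D3(BJ)/def2-SVP in the gas phase.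

Now the shifts of the barrier, level by level. Set against B3LYP-D3(BJ)/def2-SVP, B3LYP-D3(BJ)/6-31G(d)//B3LYP-D3(BJ)/def2-SVP moves the barrier, counted from the separated molecules, by 0.3 kcal/mol, which counts as about the same, both in electronic energy in the gas phase. Set against B3LYP-D3(BJ)/def2-SVP, B3LYP-D3(BJ)/def2-TZVP//B3LYP-D3(BJ)/def2-SVP raises the barrier, counted from the separated molecules, by 3.6 kcal/mol, both in electronic energy in the gas phase. Set against B3LYP-D3(BJ)/def2-SVP, M06-2X/6-31G(d)//B3LYP-D3(BJ)/def2-SVP raises the barrier, counted from the separated molecules, by 1.8 kcal/mol, both in electronic energy in the gas phase. Set against B3LYP-D3(BJ)/def2-SVP, PBE0-D3(BJ)/def2-SVP//B3LYP-D3(BJ)/def2-SVP lowers the barrier, counted from the separated molecules, by 1.8 kcal/mol, both in electronic energy in the gas phase. Outside that comparison, ωB97M-V/def2-TZVP, which benchmarks usually find more accurate, gives this step a barrier of 23.2 kcal/mol and a reaction energy of -29.5 kcal/mol on the same geometries.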